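Let us put the step on the board and read it slowly: `C=C/[C:2](Br)=[CH:6]\[CH:5]=[CH:3]/[CH3:4]>>C=C[C@H:2](Br)/[CH:6]=[CH:5]\[CH:3]=[CH2:4]`. C2 carries a bromine and a vinyl group, and it has no hydrogen of its own. C6 is its neighbour along the chain, then come C5 and C3, each with one hydrogen, and the chain ends in the methyl carbon C4, which holds H4. Now we compare the two sides. The H4-C4 bond breaks and the H4-C2 bond forms, so C2 ends up with bromine, vinyl, hydrogen and C6 around it. Along the chain the double bonds change place: C4-C3 rises to a double bond, as does C5-C6, while C3-C5 and C6-C2 each drop to a single bond. The step drawn here, read from left to right, is a [1,5]-sigmatropic hydrogen shift.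

How high is the barrier of this step? What happens to that number when we change the kind of energy, and what happens when we change the level? We fix our convention now: here the level is ωB97M-V/def2-TZVP//B3LYP-D3(BJ)/def2-SVP in the gas phase, energies are told in electronic energy and a barrier is measured from the reactant at its lowest located minimum, save where something else is named. For this saddle point the calculation gives a barrier of 41.6 kcal/mol at ωB97M-V/def2-TZVP//B3LYP-D3(BJ)/def2-SVP in the gas phase, in electronic energy, above the reactant at its lowest located minimum.

Let us walk along the kinds of energy. Next on the board goes a barrier of 38.6 kcal/mol at ωB97M-V/def2-TZVP//B3LYP-D3(BJ)/def2-SVP in the gas phase, in electronic energy with zero-point energy, above the reactant at its lowest located minimum. Beneath it we write a barrier of 37.9 kcal/mol at ωB97M-V/def2-TZVP//B3LYP-D3(BJ)/def2-SVP in the gas phase, in enthalpy, above the reactant at its lowest located minimum.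

The free energy of activation is the difference in Gibbs free energy between the transition state and the reactant, the quantity from which transition state theory obtains a rate constant. Our entry for it is a barrier of 39.8 kcal/mol at ωB97M-V/def2-TZVP//B3LYP-D3(BJ)/def2-SVP in the gas phase, in free energy (harmonic, 1 atm), above the reactant at its lowest located minimum. We turn to the low modes and find a barrier of 39.6 kcal/mol at ωB97M-V/def2-TZVP//B3LYP-D3(BJ)/def2-SVP in the gas phase, in free energy (low modes after Grimme, 1 atm), above the reactant at its lowest located minimum. Then we change the standard state, which brings us to a barrier of 39.8 kcal/mol at ωB97M-V/def2-TZVP//B3LYP-D3(BJ)/def2-SVP in the gas phase, in free energy (harmonic, 1 M), above the reactant at its lowest located minimum. The last entry in this column is a barrier of 39.6 kcal/mol at ωB97M-V/def2-TZVP//B3LYP-D3(BJ)/def2-SVP in the gas phase, in free energy (low modes after Grimme, 1 M), above the reactant at its lowest located minimum.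

Now we keep the structures and change the level. On the geometries optimised at B3LYP-D3(BJ)/def2-SVP, the saddle point's and those of the minima on both sides, the barrier in electronic energy above the reactant at its lowest located minimum in the gas phase comes to 39.7 kcal/mol at B3LYP-D3(BJ)/def2-SVP, 40.0 kcal/mol at B3LYP-D3(BJ)/6-31G(d), 40.7 kcal/mol at ωB97X-D/def2-SVP, 41.8 kcal/mol at ωB97X-D/def2-TZVP and 41.6 kcal/mol at ωB97M-V/def2-TZVP. We compare each value with the level of the geometry itself. Changing only the basis set, we note that from B3LYP-D3(BJ)/def2-SVP to B3LYP-D3(BJ)/6-31G(d)//B3LYP-D3(BJ)/def2-SVP the barrier, counted from the reactant at its lowest located minimum, moves by 0.3 kcal/mol: the two values count as about the same; both barriers are in electronic energy in the gas phase. Changing only the functional, we note that from B3LYP-D3(BJ)/def2-SVP to ωB97X-D/def2-SVP//B3LYP-D3(BJ)/def2-SVP the barrier, counted from the reactant at its lowest located minimum, moves by 1.0 kcal/mol: the two values count as about the same; both barriers are in electronic energy in the gas phase. Changing both, we note that from B3LYP-D3(BJ)/def2-SVP to ωB97X-D/def2-TZVP//B3LYP-D3(BJ)/def2-SVP the barrier, counted from the reactant at its lowest located minimum, rises by 2.1 kcal/mol; both barriers are in electronic energy in the gas phase.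

Where does the step lead? The step has a reaction energy of 2.6 kcal/mol at B3LYP-D3(BJ)/def2-SVP in the gas phase, in electronic energy, between the minima at the two ends of the path. It has a reaction energy of 1.3 kcal/mol at ωB97M-V/def2-TZVP//B3LYP-D3(BJ)/def2-SVP in the gas phase, in electronic energy, between the minima at the two ends of the path.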